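The question: how high is the barrier of the step `C1CC([C:8]#[N+:3][S-:2])C1.FC(F)(F)[C:9]#[CH:6]>>FC(F)(F)[c:9]1[s:2][n:3][c:8](C2CCC2)[cH:6]1`, how long are the two forming bonds at its transition state, and what does that transition state look like?

The forecaster pictured a reactive dipole closing on an alkyne polarised by its trifluoromethyl group. The step drawn here, read from left to right, is a 1,3-dipolar cycloaddition of a nitrile sulfide to an alkyne. Partner A is `[S-:2][N+:3]#[C:8]C1CCC1`, which bears S2, N3 and C8, and partner B is `[CH:6]#[C:9]C(F)(F)F`, which bears C6 and C9.

Read along the chain of partner A, S2 is bonded to N3 and N3 to C8. S2 carries the formal negative charge and N3 the formal positive charge. The cyclobutyl ring hangs on C8. In partner B, C9 carries the trifluoromethyl group and C6 carries a hydrogen. C8-N3 and C6-C9 are drawn as triple bonds in the partners. Two bonds must form: C8 bonds to C6, and S2 bonds to C9. The product is drawn with a five-membered ring.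

The forecaster reasoned that a high-energy dipole would have a small frontier gap to an electron-poor alkyne. It assumed that the trifluoromethyl group would lower the alkyne orbitals. Such a gap should make the barrier easy to cross. It thought the cyclobutyl group on C8 would add a small cost and change nothing else. It reasoned that a barrier counted from the complex would be a bit larger than one counted from the separated partners. The forecaster judged the dipole reactive and the reaction strongly exothermic, and it concluded that the transition state would come early. Both forming bonds should then still be long. The forecaster argued that bonds to sulfur were long by nature, and it expected the sulfur-carbon distance to be appreciably longer than the carbon-carbon one. It guessed a figure for the barrier and for each of the two distances.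

Turning to the calculation, unless something else is named, an energy here is an electronic energy at B3LYP-D3(BJ)/def2-TZVP on geometries from B3LYP-D3(BJ)/def2-SVP in the gas phase, and a barrier is counted from the complex of the two partners.

What do the frontier orbitals look like? Partner A has the HOMO of partner A at -5.6 eV at B3LYP-D3(BJ)/def2-SVP and the LUMO of partner A at -0.3 eV at B3LYP-D3(BJ)/def2-SVP. Partner B has the HOMO of partner B at -8.9 eV at B3LYP-D3(BJ)/def2-SVP and the LUMO of partner B at -0.3 eV at B3LYP-D3(BJ)/def2-SVP. Of the two possible pairings, the gap from the HOMO of partner A to the LUMO of partner B at B3LYP-D3(BJ)/def2-SVP, 5.3 eV, is smaller than the gap from the HOMO of partner B to the LUMO of partner A at B3LYP-D3(BJ)/def2-SVP, 8.5 eV.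

How high is the crossing? The calculation reports a barrier of 7.5 kcal/mol in electronic energy above the complex of the two partners at B3LYP-D3(BJ)/def2-TZVP//B3LYP-D3(BJ)/def2-SVP in the gas phase. The blind forecast of 11.0 kcal/mol for the barrier in electronic energy above the complex of the two partners at B3LYP-D3(BJ)/def2-TZVP//B3LYP-D3(BJ)/def2-SVP in the gas phase came out 3.5 kcal/mol too high. The whole step comes to a -79.6 kcal/mol reaction energy in electronic energy between the minima at the two ends of the path at B3LYP-D3(BJ)/def2-TZVP//B3LYP-D3(BJ)/def2-SVP in the gas phase.

Now the geometry of the saddle point, which carries a single imaginary frequency of 312i cm-1. At the carbon contact the optimised structure has C8-C6 measuring 2.36 Å at the transition state. The forecast of 2.25 Å for C8-C6 came out 0.11 Å too short, which counts as a hit. The finished ring has C8-C6 measuring 1.43 Å at the product end of the path.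

Across the sulfur contact the structure shows S2-C9 measuring 2.74 Å at the transition state. The forecast of 2.60 Å for S2-C9 came out 0.14 Å too short, which counts as a hit. The ring closes with S2-C9 measuring 1.73 Å at the product end of the path.

C8-C6 makes up 74% of the stretching of the two forming bonds in the imaginary mode, and S2-C9 makes up 26% of the stretching of the two forming bonds in the imaginary mode.

Which way does charge move? To follow the electrons, note that the charges are IAO charges and the bond orders are of Wiberg's kind, in the IAO basis, at B3LYP-D3(BJ)/def2-SVP. Between the partners the balance is plain: partner A has given up 0.12 e of charge at the transition state, and partner B has taken up 0.12 e of charge at the transition state. On the sulfur side the charges are -0.11 e on S2 at the reactant end of the path and then 0.03 e on S2 at the transition state. The carbon that meets the sulfur shows -0.06 e on C9 at the reactant end of the path and then -0.09 e on C9 at the transition state. At the other contact, the dipole carbon has 0.09 e on C8 at the reactant end of the path and then 0.12 e on C8 at the transition state. Its alkyne partner has -0.16 e on C6 at the reactant end of the path and then -0.20 e on C6 at the transition state.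

How far have the bonds come? The two forming contacts show C8-C6 with a bond order of 0.20 and S2-C9 with a bond order of 0.20. The triple bonds of the partners appear as C8-N3 with a bond order of 2.23 and C6-C9 with a bond order of 2.64. The two forming bonds have made 16% of their change in bond order on average. At the transition state, S2-C9 and C8-C6 are about equally far along, with a synchronicity of 0.98 at the transition state. The path has a single stage. The blind forecast that the transition state would be early holds: this is an early transition state. With the geometries unchanged, a better level, ωB97M-V/def2-TZVP, gives this step a reaction energy of -88.0 kcal/mol.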